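`O=c1o[cH:5][cH:1][cH:6][cH:7]1.C[C:9](C(F)(F)F)=[CH2:2]`

Look for C7-C2 and C5-C9 in this drawing, the two bonds that have to be made: `O=c1o[cH:5][cH:1][cH:6][cH:7]1.C[C:9](C(F)(F)F)=[CH2:2]>>C[C@:9]1(C(F)(F)F)[C@@H:5]2OC(=O)[C@@H:7]([CH:6]=[CH:1]2)[CH2:2]1`. The step drawn here, read from left to right, is a Diels-Alder reaction of a 2-pyrone with an alkene.

What are the two molecules? On the left you have `O=c1cccco1`, a six-membered ring of five carbons and one oxygen, with the carbonyl carbon bonded to the ring oxygen. Its partner is the alkene `C=C(C)C(F)(F)F`.

What sits at the reacting atoms? C5 carries the ring oxygen and one hydrogen, and C7 carries the carbonyl carbon and one hydrogen. C2 is the methylene end of the alkene, with two hydrogens. C9 bears a methyl group and the trifluoromethyl group, and it has no hydrogen.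

Which bonds are gone? No bond breaks outright in this drawing. C1-C5 drops to a single bond, C7-C6 drops to a single bond, C2-C9 drops to a single bond, and C6-C1 rises to a double bond.

And what do you get on the right? You get `C[C@@:9]1(C(F)(F)F)[CH2:2][C@@H:7]2[CH:6]=[CH:1][C@H:5]1OC2=O`, a bicyclic molecule with C5 and C7 as its bridgeheads. Three bridges join them: C1 and C6, then C9 and C2, then the ring oxygen and the carbonyl carbon.

The geometries come from B3LYP-D3(BJ)/def2-SVP and stay the same at both levels; reaction energies are differences between the separate, relaxed molecules of the two sides; all energies are electronic energies in the gas phase. This step's reaction energy reads -26.3 kcal/mol at M06-2X/def2-TZVP and -29.8 kcal/mol at ωB97M-V/def2-TZVP, a shift of -3.5 kcal/mol. In this class, with 317 steps counted, the median shift is -4.1 kcal/mol and eight of ten fall between -4.7 kcal/mol and -3.5 kcal/mol; this step, one of those counted, lies at the upper end of that span. With a further step of this class in hand, take 4.1 kcal/mol off the value at M06-2X/def2-TZVP, and the result estimates that step's reaction energy at ωB97M-V/def2-TZVP, with a margin of 0.6 kcal/mol, that span's farthest reach from its median; the margin is on the shift between the two levels alone, not on how accurate either level is. On this step: -26.3 kcal/mol less 4.1 kcal/mol gives -30.4 kcal/mol; at ωB97M-V/def2-TZVP the calculation gives -29.8 kcal/mol, 0.6 kcal/mol away, inside the margin.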